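`C/[CH:8]=[CH:5]/C(F)(F)F.C[C:9](=[O:4])[O:3][OH:7]>>C[C@@H:8]1[C@@H:5](C(F)(F)F)[O:7]1.C[C:9]([OH:4])=[O:3]`

`C/[CH:8]=[CH:5]/C.C[C:9](=[O:4])[O:3][OH:7]>>C[C@@H:8]1[C@@H:5](C)[O:7]1.C[C:9]([OH:4])=[O:3]`

Each of the two reactions drawn here, read from left to right, is an epoxidation of an alkene by a peracid (the Prilezhaev reaction).

The one change between the two structures is the group on C5: a trifluoromethyl group in the trifluoromethyl member, a methyl group in the methyl member. It sits directly on a reacting atom, C5 being one of the two alkene carbons, and its own bonds stay untouched. The other alkene carbon, C8, bears a methyl group in both members. The oxidant in both is peracetic acid: C9 carries a methyl group and the carbonyl oxygen O4, and from C9 the chain runs through O3 and O7 to the hydrogen H7. O7 is the oxygen handed over to the alkene: C8-O7 and C5-O7 form, while O7-O3 and O7-H7 break. H7 passes to the carbonyl oxygen, where H7-O4 forms. C8-C5 drops to a single bond, C9-O4 drops to a single bond, and O3-C9 rises to a double bond. One product is an epoxide, a three-membered ring of two carbons and one oxygen. Its ring carbons bear a methyl group and a trifluoromethyl group in the trifluoromethyl member, and a methyl group each in the methyl member. The other product, the same for both members, is acetic acid.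

The geometries come from the gas phase for both media; the two barriers have one kind of zero: the separated molecules; the barriers are told in electronic energy, all of them at B3LYP-D3(BJ)/def2-SVP; no lower barrier is named where the two lie within 1.0 kcal/mol.

The trifluoromethyl member comes to a barrier of 15.7 kcal/mol in the gas phase, the methyl member to one of 10.5 kcal/mol, a gap of 5.2 kcal/mol with the methyl member as the lower.

In a conductor-like polarizable continuum model of toluene the calculation gives 14.9 kcal/mol for the trifluoromethyl member and 9.4 kcal/mol for the methyl member: the methyl member has the lower one, by 5.5 kcal/mol.

Between the gas phase and the conductor-like model of toluene the two barriers move by -0.8 kcal/mol (the trifluoromethyl member) and -1.1 kcal/mol (the methyl member); the gap between the two, counted as the methyl member's barrier less the trifluoromethyl member's, changes from -5.2 kcal/mol to -5.5 kcal/mol, by 0.3 kcal/mol.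

For the 549 pairs counted in this class, which 402 reactions make up, a barrier's move has a median size of 0.8 kcal/mol, a gap's move one of 0.3 kcal/mol, and eight of ten gaps move by no more than 0.7 kcal/mol; among the 388 pairs with a called gap in the gas phase the order is the same in the conductor-like model of toluene for 357, the other way round for none and too close to call for 31; this pair is one of those counted.

With a further pair of the class in view, what the gap is in the gas phase serves as the estimate in the conductor-like model of toluene, and 0.7 kcal/mol is what eight of ten keep within; the barriers themselves move at least twice as far: 0.8 kcal/mol in the median against 0.3 kcal/mol; these numbers leave aside how near the continuum model comes to the truth.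

This pair's own move of the gap, 0.3 kcal/mol, lies within the 0.7 kcal/mol of eight in ten; the methyl member has the lower barrier in the gas phase and in the conductor-like model of toluene alike: the order holds.

How often such an estimate holds was counted on some computed cases of the class; for further cases it may hold less often.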